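`[CH:1]#[N+:2][O-:7].C[C:6](C)=[CH:8]c1ccccc1>>C[C:6]1(C)[CH:1]=[N:2][O:7][C@H:8]1c1ccccc1`

`[CH:1]#[N+:2][O-:7].C[C:6](C)=[CH:8]C=O>>C[C:6]1(C)[CH:1]=[N:2][O:7][C@H:8]1C=O`

The two reactions shown share their class: either one, taken from left to right as drawn, is a 1,3-dipolar cycloaddition of a nitrile oxide to an alkene.

Same in both reactions: the left-hand side has the nitrile oxide, with C1 triple-bonded to N2, O7 attached to N2, a formal positive charge on N2 and a formal negative charge on O7. Next to it stands an alkene with a C6-C8 double bond, two methyl groups on C6 and one hydrogen on C8. The right-hand side is a single molecule built on a five-membered ring: C1, N2, O7, C8, C6, and back to C1. Two bonds are there that the left-hand side lacks. C1-C6 is a new bond, from the nitrile oxide's carbon to the alkene's dimethyl end. O7-C8 is a new bond, from the oxygen to the alkene's other carbon. C6-C8 drops to a single bond. C1-N2 is drawn as a double bond on the right, and its triple bond is gone. The formal charges on N2 and O7 are gone as well. Now the one group that is changed: a phenyl group in the phenyl member, a formyl group in the formyl member. On both sides it sits directly on C8, an atom whose bonds change. On the left C8 is an alkene carbon; on the right it is the ring carbon between O7 and C6.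

The reaction energies compared come from the single level B3LYP-D3(BJ)/def2-SVP, for the gas phase; the same structures, optimised at B3LYP-D3(BJ)/def2-SVP, are used for both kinds of energy, and the harmonic frequencies come from that level; a reaction energy is, for both members, the difference between the separate, relaxed molecules of the two sides, left-hand side subtracted from right-hand side; lower means further towards the negative; at 1.0 kcal/mol or less apart, two reaction energies are too close to call; each free energy is that of ideal gases at 1 atm and 298.15 K; a product that is one molecule has less free motion than the two reactants had, and only the free energy counts that loss of entropy.

In electronic energy the phenyl member shows a reaction energy of -40.5 kcal/mol, the formyl member one of -34.3 kcal/mol: the phenyl member is lower in reaction energy by 6.2 kcal/mol.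

The phenyl member has a reaction energy of -23.2 kcal/mol in free energy, the formyl member one of -17.8 kcal/mol, so that the phenyl member lies 5.4 kcal/mol lower.

Run the formyl member's reaction forwards and the phenyl member's backwards, on paper: the energy of that exchange is the formyl member's reaction energy less the phenyl member's.

On going from electronic energy to free energy the reaction energy of the phenyl member shifts by +17.3 kcal/mol, the one of the formyl member by +16.5 kcal/mol; with its sign, the difference is +6.2 kcal/mol before and +5.4 kcal/mol after the change, 0.8 kcal/mol apart.

For this class the count runs over 865 pairs, which draw on 961 reactions: a pair's difference changes by a median of 0.5 kcal/mol, against 17.2 kcal/mol for a reaction energy alone, both as sizes; in eight pairs out of ten the change is 1.0 kcal/mol or less; a lower member can be named in electronic energy in 624 pairs: in free energy the same member is lower in 553, the other in none, and the call is too close in 71; this pair was itself counted.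

For one more pair from the class, estimate the difference in free energy by the one in electronic energy; eight times out of ten the two lie within 1.0 kcal/mol; the lower member stays the lower in 553 of 624 pairs that can be ranked; for a single reaction energy the median shift is 17.2 kcal/mol, two times the difference's 0.5 kcal/mol or more; the counts compare one setting with the other and give no verdict on the harmonic treatment.

This pair: a change of 0.8 kcal/mol in the difference, within the 1.0 kcal/mol that covers eight pairs in ten; in electronic energy as in free energy, the lower reaction energy belongs to the phenyl member.

How often such an estimate holds was counted on some computed cases of the class; for further cases it may hold less often.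

B3LYP-D3(BJ)/def2-SVP puts the electronic reaction energies too high: on the same geometries ωB97M-V/def2-TZVP gives -47.9 kcal/mol for the phenyl member and -43.7 kcal/mol for the formyl member.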